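The bonds at issue are read from the labels of `C/[N+:7]([CH2-:5])=[CH:4]\C#N.NC(=O)[CH:2]=[CH2:6]>>C[N:7]1[CH2:5][CH2:6][C@@H:2](C(N)=O)[C@H:4]1C#N`: C4-C2 forms and C5-C6 forms, two new carbon-carbon bonds between the two molecules, and no atom loses its connection to a neighbour. The step drawn here, read from left to right, is a 1,3-dipolar cycloaddition of an azomethine ylide to an alkene.

The ylide `[CH2-:5]/[N+:7](C)=[CH:4]/C#N` reacts through the chain C5, N7, C4, and each of these three atoms bears something different. N7 carries the formal positive charge, a methyl group and a double bond to C4. C5 is a methylene end with two hydrogens and the formal negative charge. C4 holds one hydrogen and the cyano group. The two formal charges stand on neighbouring atoms and cancel, so the ylide is neutral overall. The alkene `[CH2:6]=[CH:2]C(N)=O` brings C2 and C6, joined by a double bond. C2 holds one hydrogen and the carboxamide group, and C6 is an unsubstituted methylene end with two hydrogens.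

The labels pair these ends in a definite way. C4-C2 is a new bond between the two carbons that each carry a substituent, the cyano group on one side and the carboxamide group on the other. C5-C6 is a new bond between the two methylene ends. C2-C6 drops to a single bond, and so does C4-N7.

The product `C[N:7]1[CH2:5][CH2:6][C@@H:2](C(N)=O)[C@H:4]1C#N` holds a five-membered ring of one nitrogen and four carbons, running N7, C5, C6, C2, C4 and back to N7. Each molecule enters whole, and the product keeps every heavy atom of both. N7 is a neutral ring nitrogen there, still bearing its methyl group, and the product shows no formal charge on any atom. C5 and C6 are neighbouring methylene groups of the ring. C2 and C4 are neighbouring ring carbons, each with one hydrogen, and the drawing gives each a definite configuration as a stereocentre. The cyano group stays on C4 and the carboxamide group stays on C2, both outside the ring and both drawn unchanged from the starting molecules.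

The transition state of this step has the endo shape, with the carbonyl group of the carboxamide s-cis to the reacting C2-C6 double bond.

A bond's progress is the share made of its change in Wiberg bond order from end to end of the path; the energies, electronic, in the gas phase, at B3LYP-D3(BJ)/def2-SVP, count from the complex of the two partners. The barrier comes to 3.0 kcal/mol, the reaction energy to -40.5 kcal/mol. The saddle point in numbers: C4-C2 2.59 Å (bond order 0.18) and C5-C6 2.28 Å (bond order 0.32). On the mean the two forming bonds have come 23% of their way at the saddle point; the 258 steps of its class computed alike show a median of 27%, eight of ten between 20% and 30%: this step lies inside that span. Cut in two at their median reaction energy, -43.0 kcal/mol, these steps stand so: the more downhill half has its saddle points at a median of 26%, the other half at 27%: within a point of each other: in this class the two halves do not part; this step is of the less downhill half. Its class beside two others computed alike, in the order of their median reaction energies; each gives that median and the median of how far the bonds have come at the saddle points: this step's class, 258 steps: -43.0 kcal/mol, 27%; a four-electron ring opening of a 2H-oxete, 209 steps: -27.6 kcal/mol, 48%; a Cope rearrangement, 509 steps: -2.0 kcal/mol, 49%. In this step's class the bonds have come within 7 points of the class's median in eight of ten or more of the steps: so much to allow for on a next step of the class. For steps of this kind the more reliable ωB97M-V/def2-TZVP puts the reaction energy about 9 kcal/mol lower than B3LYP-D3(BJ)/def2-SVP does, which would make it about -50 kcal/mol for this step. At ωB97M-V/def2-TZVP the median reaction energy for this step's class would be about -52 kcal/mol in place of -43.0 kcal/mol.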